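`CS(=O)(=O)[N:3]=[N+:2]=[N-:9].CC(C)[C:5]#[CH:7]`

Two bonds have to be made in this step, N3-C7 and N9-C5, and the drawing on the board shows them: `CS(=O)(=O)[N:3]=[N+:2]=[N-:9].CC(C)[C:5]#[CH:7]>>CC(C)[c:5]1[n:9][n:2][n:3](S(C)(=O)=O)[cH:7]1`. As drawn, from left to right, this step is a 1,3-dipolar cycloaddition of an azide to an alkyne. Let us read the structures before anything else. N3 carries the methanesulfonyl group, and N9 is the terminal nitrogen of the azide. C7 is the alkyne carbon with the hydrogen, and C5 carries the isopropyl group. The product is a five-membered ring of three neighbouring nitrogens and two carbons.

What we want next is one number for the saddle point between these two molecules. How high is it? High in which kind of energy, at which level, in which medium? And how far does the number move as each of these choices changes?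

We fix our convention before writing anything down: unless the sentence names something else, read every energy as electronic energy at ωB97M-V/def2-TZVP on geometries from B3LYP-D3(BJ)/def2-SVP in the gas phase and every barrier as measured from the separated molecules. With that settled, the calculation gives a 19.4 kcal/mol barrier at ωB97M-V/def2-TZVP//B3LYP-D3(BJ)/def2-SVP in the gas phase, in electronic energy, above the separated molecules.

Now we hold the saddle point still and change only the kind of energy. Our next entry is a 20.2 kcal/mol barrier at ωB97M-V/def2-TZVP//B3LYP-D3(BJ)/def2-SVP in the gas phase, in electronic energy with zero-point energy, above the separated molecules, and the one beside it is a 19.8 kcal/mol barrier at ωB97M-V/def2-TZVP//B3LYP-D3(BJ)/def2-SVP in the gas phase, in enthalpy, above the separated molecules. Free energy enters with a 32.6 kcal/mol barrier at ωB97M-V/def2-TZVP//B3LYP-D3(BJ)/def2-SVP in the gas phase, in free energy (harmonic, 1 atm), above the separated molecules. For the shift itself, the barrier, counted from the separated molecules, rises by 13.2 kcal/mol when free energy (harmonic, 1 atm) takes the place of electronic energy at B3LYP-D3(BJ)/def2-SVP in the gas phase.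

The next treatment places each vibration's entropy between that of a harmonic oscillator and that of a free rotor, the softer the vibration the closer to the rotor, while the vibrational energy terms stay harmonic. With that treatment the entry becomes a 33.5 kcal/mol barrier at ωB97M-V/def2-TZVP//B3LYP-D3(BJ)/def2-SVP in the gas phase, in free energy (low modes after Grimme, 1 atm), above the separated molecules. Then the standard state changes, and we write down a 30.7 kcal/mol barrier at ωB97M-V/def2-TZVP//B3LYP-D3(BJ)/def2-SVP in the gas phase, in free energy (harmonic, 1 M), above the separated molecules and a 31.6 kcal/mol barrier at ωB97M-V/def2-TZVP//B3LYP-D3(BJ)/def2-SVP in the gas phase, in free energy (low modes after Grimme, 1 M), above the separated molecules.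

Next we keep the geometries and change the level. The barrier in electronic energy above the separated molecules in the gas phase, always with the saddle point and the minima on both sides as optimised at B3LYP-D3(BJ)/def2-SVP, comes to 13.5 kcal/mol at B3LYP-D3(BJ)/def2-SVP, 18.3 kcal/mol at B3LYP/6-31G(d), 17.1 kcal/mol at M06-2X/6-31G(d) and 19.4 kcal/mol at ωB97M-V/def2-TZVP. Taken one at a time, set against B3LYP-D3(BJ)/def2-SVP, B3LYP/6-31G(d)//B3LYP-D3(BJ)/def2-SVP raises the barrier, counted from the separated molecules, by 4.8 kcal/mol; both barriers are in electronic energy in the gas phase. In the same way, set against B3LYP-D3(BJ)/def2-SVP, M06-2X/6-31G(d)//B3LYP-D3(BJ)/def2-SVP raises the barrier, counted from the separated molecules, by 3.6 kcal/mol; both barriers are in electronic energy in the gas phase.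

Last come the continuum solvents, two of them, each with two models. Going from the gas phase to a conductor-like polarizable continuum model of acetonitrile at B3LYP-D3(BJ)/def2-SVP, in electronic energy, raises the barrier, counted from the separated molecules, by 2.9 kcal/mol. Beside it, going from the gas phase to the SMD (solvation model based on density) continuum model of acetonitrile at B3LYP-D3(BJ)/def2-SVP, in electronic energy, raises the barrier, counted from the separated molecules, by 1.7 kcal/mol. For the other solvent, going from the gas phase to a conductor-like polarizable continuum model of toluene at B3LYP-D3(BJ)/def2-SVP, in electronic energy, raises the barrier, counted from the separated molecules, by 1.6 kcal/mol. And with its second model, going from the gas phase to the SMD (solvation model based on density) continuum model of toluene at B3LYP-D3(BJ)/def2-SVP, in electronic energy, moves the barrier, counted from the separated molecules, by 0.3 kcal/mol: the two values count as about the same.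

Where does the step lead? It ends at the ring `CC(C)c1cn(S(C)(=O)=O)nn1`. The path shows a -61.2 kcal/mol reaction energy at B3LYP-D3(BJ)/def2-SVP in the gas phase, in electronic energy, between the minima at the two ends of the path. The step carries a -62.4 kcal/mol reaction energy at ωB97M-V/def2-TZVP//B3LYP-D3(BJ)/def2-SVP in the gas phase, in electronic energy, between the minima at the two ends of the path.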